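`C[N-:4][N+:1]#[C:7]C(F)(F)F.c1coc([CH:9]=[O:8])n1`

On the nitrile imine a methyl group sits on N4 and a trifluoromethyl group on C7, while on the aldehyde partner an oxazole ring sits on C9: `C[N-:4][N+:1]#[C:7]C(F)(F)F.c1coc([CH:9]=[O:8])n1>>C[N:4]1[N:1]=[C:7](C(F)(F)F)[O:8][C@@H:9]1c1ncco1`. The step drawn here, read from left to right, is a 1,3-dipolar cycloaddition of a nitrile imine to a carbonyl group.

The nitrile imine `C[N-:4][N+:1]#[C:7]C(F)(F)F` has the chain N4, N1, C7 as its reacting part. N4 carries the formal negative charge and is joined by a single bond to N1, which carries the formal positive charge and no substituent. N1 is joined to C7 by a triple bond, and the trifluoromethyl group is the only substituent on C7. The two ends of this chain are N4 and C7. The aldehyde `c1coc([CH:9]=[O:8])n1` has its carbonyl group at C9: a double bond joins C9 to O8, and C9 also bears one hydrogen. The oxazole is a five-membered ring attached to C9 through the ring carbon that stands between the ring oxygen and the ring nitrogen. Two bonds form, each joining one end of the chain to one end of the carbonyl group: C7-O8 and N4-C9. C7-N1 drops from a triple to a double bond, and O8-C9 drops to a single bond. The product `C[N:4]1[N:1]=[C:7](C(F)(F)F)[O:8][C@@H:9]1c1ncco1` contains a new five-membered ring, running through N4, N1, C7, O8 and C9, and it bears no formal charges. In this ring N4 carries the methyl group, C7 carries the trifluoromethyl group, and C9 carries the hydrogen and the oxazole ring; C9 is a stereocentre, drawn with one configuration.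

Geometries from B3LYP-D3(BJ)/def2-SVP; on them electronic energies in the gas phase, barriers from the separated molecules. The barrier of this step: 2.0 kcal/mol at B3LYP-D3(BJ)/def2-SVP; 6.3 kcal/mol at ωB97M-V/def2-TZVP; the move, +4.3 kcal/mol. Among the 39 steps of its class computed alike the median move is +2.4 kcal/mol; between +1.5 kcal/mol and +4.5 kcal/mol lie eight of ten: this step lies inside that span. A next step of this class computed alike: its barrier at B3LYP-D3(BJ)/def2-SVP plus the class's median, give or take 2.1 kcal/mol, is what to expect at ωB97M-V/def2-TZVP: it held in eight of ten or more of these steps. On this step itself 2.0 kcal/mol with the median added gives 4.4 kcal/mol, 1.9 kcal/mol from the 6.3 kcal/mol at ωB97M-V/def2-TZVP: within that allowance; without the median added the miss is 4.3 kcal/mol; this step is itself among the 39 steps counted.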